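`C/[N+:4]([CH2-:3])=[CH:7]\C#N.NC(=O)[CH:1]=[CH2:5]`

What does exchanging the methyl group on C1 for a carbamoyl group do to the barrier of this cycloaddition?

The ylide `[CH2-:3]/[N+:4](C)=[CH:7]/C#N` is the same in both members. It has a bare methylene end at C3 and a cyano group on C7, with a methyl-bearing nitrogen, N4, between these two ends. The alkene `[CH2:5]=[CH:1]C(N)=O` has its carbamoyl group on C1 and a bare methylene end at C5. In the other member the alkene is `[CH2:5]=[CH:1]C`, with a methyl group on C1 and the same methylene end at C5. The carbamoyl member is drawn as `C/[N+:4]([CH2-:3])=[CH:7]\C#N.NC(=O)[CH:1]=[CH2:5]>>C[N:4]1[CH2:3][C@@H:1](C(N)=O)[CH2:5][C@@H:7]1C#N`. Two bonds form, C3-C1 and C7-C5. The product `C[N:4]1[CH2:3][C@@H:1](C(N)=O)[CH2:5][C@@H:7]1C#N` is a five-membered ring. The varied group stands on C1, an atom of a bond that forms.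

From these structures the forecaster reasoned that the carbamoyl group would accept electrons and lower the empty orbital of the alkene. It thought that the methyl group would be a weak donor and would raise that orbital. The forecaster concluded that the methyl alkene would be a poor partner for this ylide. The forecaster expected the carbamoyl member to have the lower barrier. It expected a gap of the size that separates an activated alkene from an unactivated one.

Read every energy as electronic energy at ωB97M-V/def2-TZVP on geometries from B3LYP-D3(BJ)/def2-SVP in the gas phase unless the sentence names something else, and every barrier as measured from the separated molecules. The blind forecast that the carbamoyl member would have the lower barrier holds: the barrier in electronic energy above the separated molecules at ωB97M-V/def2-TZVP//B3LYP-D3(BJ)/def2-SVP in the gas phase for the carbamoyl member, -4.8 kcal/mol, is lower than that for the methyl member, 3.2 kcal/mol. On the size of the gap, the blind forecast of 7.0 kcal/mol for the gap by which the carbamoyl member would lie below the other, both barriers taken in electronic energy above the separated molecules at ωB97M-V/def2-TZVP//B3LYP-D3(BJ)/def2-SVP in the gas phase, came out 1.0 kcal/mol too small, which counts as a hit. In the calculation, the barrier in electronic energy above the separated molecules at ωB97M-V/def2-TZVP//B3LYP-D3(BJ)/def2-SVP in the gas phase of the carbamoyl member lies 8.0 kcal/mol below that of the methyl member.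

Now each transition state. By bond order is meant the Wiberg bond order in the IAO basis, by charge the IAO charge, at B3LYP-D3(BJ)/def2-SVP. The transition state is early in both members, and the two members are about the same in the mean share of their change in bond order that the two forming bonds have made, the charge on C7 and the charge on C3, all at the transition state.

The bond at the varied carbon is C3-C1, and its partner is C7-C5. C3-C1 and C7-C5 are about equally far along at the transition state of the methyl member. On how evenly the two bonds change in each member, the synchronicity at the transition state of the methyl member, 0.93, is larger than that at the transition state of the carbamoyl member, 0.84. As for where the step ends, the reaction energy in electronic energy between the separate, relaxed molecules of the two sides at ωB97M-V/def2-TZVP//B3LYP-D3(BJ)/def2-SVP in the gas phase for the methyl member, -64.1 kcal/mol, and that for the carbamoyl member, -64.2 kcal/mol, are about the same.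

The next atom to ask about is C1, the bearer of the varied group. The charge on C1 at the transition state of the carbamoyl member, -0.25 e, is more negative than that at the transition state of the methyl member, -0.15 e. At the methylene end of the alkene, the charge on C5 at the transition state of the methyl member, -0.30 e, is more negative than that at the transition state of the carbamoyl member, -0.25 e.

Does the charge on C5 at the transition state go with the barrier in this pair?

In this pair the lower barrier in electronic energy above the separated molecules at ωB97M-V/def2-TZVP//B3LYP-D3(BJ)/def2-SVP in the gas phase goes with the less negative charge on C5 at the transition state.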